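`CCOC(=O)[C:2]1=[CH:5][CH2:6][C:4](=[O:7])[C@H:1]1C`

Let us start with what hangs on this ring. The ketone is a five-membered ring. C4 carries the carbonyl oxygen O7 and is bonded to C1 and C6. C1 bears a methyl group and one hydrogen, and C6 is a methylene. C2, next to C1, carries the ethyl ester group and is doubly bonded to C5.

We write the whole step on the board: `CCOC(=O)[C:2]1=[CH:5][CH2:6][C:4](=[O:7])[C@H:1]1C>>CCOC(=O)/[C:2]([CH:5]=[CH2:6])=[CH:1]/C.[C-:4]#[O+:7]`.

The step drawn here, read from left to right, is a cheletropic loss of carbon monoxide from a cyclic ketone to a diene.

Reading the two sides against each other, C6-C4 breaks and C1-C4 breaks, and C4 departs with O7 as carbon monoxide. C6-C5 rises to a double bond, C2-C1 rises to a double bond, C4-O7 rises to a triple bond, and C5-C2 drops to a single bond.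

How high is the saddle point between these structures? And what does one number for it mean, with several kinds of energy on offer and more than one place to count from?

For a start, barriers are counted from the reactant at its lowest located minimum; unless something else is named they are given in electronic energy, in the gas phase, at ωB97M-V/def2-TZVP//B3LYP-D3(BJ)/def2-SVP. On that footing the step has a barrier of 56.9 kcal/mol in electronic energy above the reactant at its lowest located minimum at ωB97M-V/def2-TZVP//B3LYP-D3(BJ)/def2-SVP in the gas phase.

Now we walk through the kinds of energy. Zero-point energy is the vibrational energy that a molecule keeps even in its lowest quantum state. With that term included, the step has a barrier of 54.2 kcal/mol in electronic energy with zero-point energy above the reactant at its lowest located minimum at ωB97M-V/def2-TZVP//B3LYP-D3(BJ)/def2-SVP in the gas phase. Going from electronic energy to electronic energy with zero-point energy at B3LYP-D3(BJ)/def2-SVP in the gas phase lowers the barrier, counted from the reactant at its lowest located minimum, by 2.7 kcal/mol.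

Enthalpy is next on the board, and here the step has a barrier of 54.8 kcal/mol in enthalpy above the reactant at its lowest located minimum at ωB97M-V/def2-TZVP//B3LYP-D3(BJ)/def2-SVP in the gas phase. Going from electronic energy to enthalpy at B3LYP-D3(BJ)/def2-SVP in the gas phase lowers the barrier, counted from the reactant at its lowest located minimum, by 2.2 kcal/mol.

Then comes the free energy, where we write down a barrier of 53.4 kcal/mol in free energy (harmonic, 1 atm) above the reactant at its lowest located minimum at ωB97M-V/def2-TZVP//B3LYP-D3(BJ)/def2-SVP in the gas phase. Going from electronic energy to free energy (harmonic, 1 atm) at B3LYP-D3(BJ)/def2-SVP in the gas phase lowers the barrier, counted from the reactant at its lowest located minimum, by 3.5 kcal/mol.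

The low modes are the next item, and with them we reach a barrier of 53.6 kcal/mol in free energy (low modes after Grimme, 1 atm) above the reactant at its lowest located minimum at ωB97M-V/def2-TZVP//B3LYP-D3(BJ)/def2-SVP in the gas phase.

Last comes the standard state. The harmonic count stands at a barrier of 53.4 kcal/mol in free energy (harmonic, 1 M) above the reactant at its lowest located minimum at ωB97M-V/def2-TZVP//B3LYP-D3(BJ)/def2-SVP in the gas phase. The count with the low modes treated stands at a barrier of 53.6 kcal/mol in free energy (low modes after Grimme, 1 M) above the reactant at its lowest located minimum at ωB97M-V/def2-TZVP//B3LYP-D3(BJ)/def2-SVP in the gas phase.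

From where have we been counting? Every number so far starts from the reactant at its lowest located minimum. The path itself starts from a minimum of its own, and the step has a barrier of 56.8 kcal/mol in electronic energy above the minimum at the reactant end of the path at ωB97M-V/def2-TZVP//B3LYP-D3(BJ)/def2-SVP in the gas phase.

Where does the step lead? We write down a reaction energy in electronic energy between the minima at the two ends of the path at ωB97M-V/def2-TZVP//B3LYP-D3(BJ)/def2-SVP in the gas phase that comes to 24.3 kcal/mol. Beside it we put a reaction energy in electronic energy between the minima at the two ends of the path at B3LYP-D3(BJ)/def2-SVP in the gas phase that comes to 27.8 kcal/mol.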